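Which bonds change in the step `N[CH2:1][N:8]=[C:2]=O>>N/[CH:1]=[N:8]/[CH:2]=O`, and how large is its barrier? At the saddle point the bonds change in a ring of four reacting atoms: C1, N8, C2 and H1. The bonds that change in this step: a carbon-hydrogen bond forms, a carbon-hydrogen bond breaks, a carbon-nitrogen single bond becomes a double bond and a carbon-nitrogen double bond becomes a single bond; the members of its class, steps that start from one molecule, drawn from two public data sets and recomputed here, share this pattern. In the steps of one class the same bonds change and the same ones share an atom; the members have at most 8 non-hydrogen atoms. The reactant is an open chain of five non-hydrogen atoms, an isocyanate with an aminomethyl group on its nitrogen. C1 is a methylene carbon: it bears the amino group, H1, a second hydrogen and N8. N8 carries no hydrogen; it has a single bond to C1 and a double bond to C2. C2 is bonded to N8 and to the oxygen, by a double bond to each, and bears no hydrogen. C1 and C2 share no bond: N8 is the one atom between them. The hydrogen that changes carbon is H1: C1-H1 breaks and C2-H1 forms in the same step. C1-N8 rises to a double bond, and N8-C2 drops to a single bond. In the product, C1 bears the amino group and one hydrogen, and C2, now a formyl carbon, bears the former H1 and the oxygen. In this class one molecule passes through the saddle point; its barriers here are measured from the minimum at the reactant end of the path, at B3LYP-D3(BJ)/def2-SVP, gas phase, on that level's own geometries and harmonic frequencies. A barrier with zero-point energy is the electronic barrier plus the change in the energy that vibrations retain at absolute zero. For this step the calculation gives 56.3 kcal/mol in electronic energy and 52.7 kcal/mol with zero-point energy: its correction is -3.6 kcal/mol. The class is counted over 46 steps: their median correction is -3.9 kcal/mol, and four in five of them fall between -4.9 kcal/mol and -3.4 kcal/mol; the step told here lies inside that range. For a further step of the class: its electronic barrier less 3.9 kcal/mol, margin 1.0 kcal/mol: enough in at least four of five counted steps. For this step the median correction gives 52.4 kcal/mol, the computed barrier 52.7 kcal/mol: a gap of 0.3 kcal/mol, inside the margin.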